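What does this step make of its two molecules, and what do two kinds of calculation say about its barrier?

Let us start from the groups around the reacting atoms in the step as drawn, `CC(=O)[C:2](C)=[N+:1]=[N-:3].FC(F)(F)[C:7]#[CH:8]>>CC(=O)[C@:2]1(C)[N:1]=[N:3][C:7](C(F)(F)F)=[CH:8]1`. As drawn, from left to right, this step is a 1,3-dipolar cycloaddition of a diazo compound to an alkyne.

The diazo compound, `CC(=O)[C:2](C)=[N+:1]=[N-:3]`, has a chain of three reacting atoms: C2, N1 and N3. C2 is the diazo carbon. It carries a methyl group and an acetyl group, whose carbonyl carbon is bonded directly to C2, and it is doubly bonded to N1 as drawn. N1 stands in the middle with a formal positive charge, and the terminal N3 has a formal negative charge and no further substituent. The alkyne, `[CH:8]#[C:7]C(F)(F)F`, brings two reacting atoms, C7 and C8, joined by a triple bond. C7 carries the trifluoromethyl group, and C8 carries a hydrogen.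

The labels pair the ends of the two molecules: C2 meets C8, and N3 meets C7. Two bonds form in this step, C2-C8 and N3-C7, and no bond breaks. C2-N1 drops to a single bond, and the triple bond C8-C7 drops to a double bond. At the saddle point the reacting atoms form a ring of five atoms, with the acetyl group's carbonyl turned s-trans to the C2-N1 bond.

The product holds a new five-membered ring, and its drawing carries no formal charges. C2 now bears four single bonds, to the methyl group, the acetyl group, N1 and C8, and it is a stereocentre. C7 keeps the trifluoromethyl group and C8 its hydrogen.

Geometries from B3LYP-D3(BJ)/def2-SVP; on them electronic energies in the gas phase, barriers from the separated molecules. From B3LYP/def2-SVP to B3LYP-D3(BJ)/def2-SVP this step's barrier goes from 16.4 kcal/mol to 9.3 kcal/mol: by -7.1 kcal/mol. The 226 steps of its class computed alike show -7.9 kcal/mol in the median for that change, eight of ten between -9.7 kcal/mol and -6.2 kcal/mol: this step lies inside that span. Add the class's median to a barrier at B3LYP/def2-SVP: in eight of ten or more of these steps the sum lay within 1.8 kcal/mol of the barrier at B3LYP-D3(BJ)/def2-SVP; on a next step of the class allow for as much. This step's own sum, 8.5 kcal/mol, misses its barrier at B3LYP-D3(BJ)/def2-SVP by 0.8 kcal/mol: within the allowance.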